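`COC(=O)[C:2]1=[CH:1][C@@H:7]2[C@H](C)[C@@H](Br)[C@H:5]1[O:6][C:4]2=O`

Student: Which bonds change when this bicyclic adduct gives up carbon dioxide, and what stands at the atoms involved?

Tutor: The labelled drawing puts the methyl ester on C2, a bromine-bearing carbon next to C5 and a methyl-bearing carbon next to C7: `COC(=O)[C:2]1=[CH:1][C@@H:7]2[C@H](C)[C@@H](Br)[C@H:5]1[O:6][C:4]2=O>>COC(=O)[C:2]1=[CH:5][C@H](Br)[C@@H](C)[CH:7]=[CH:1]1.O=[C:4]=[O:6]`. As drawn, from left to right, this step is a retro-Diels-Alder loss of carbon dioxide from the bicyclic adduct of a 2-pyrone and an alkene.

The left side is one molecule, `COC(=O)[C:2]1=[CH:1][C@H:7]2[C:4](=O)[O:6][C@@H:5]1[C@H](Br)[C@H]2C`. C5 and C7 are its bridgeheads, and three bridges link them. One bridge is C2 and C1, joined by a double bond, with C2 bonded to C5 and C1 to C7. Another is the pair of carbons that carry bromine and methyl, bonded to each other. A further bridge is O6 and C4: O6 is bonded to C5, C4 to C7, and C4 also carries a carbonyl oxygen. Each of C1, C5 and C7 carries one hydrogen, and C2 carries none.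

The right side is two molecules. One is `COC(=O)C1=C[C@H](Br)[C@@H](C)C=C1`, a six-membered carbon ring with two double bonds. The other is `O=[C:4]=[O:6]`, carbon dioxide, built from C4, O6 and the carbonyl oxygen.

Two bonds are gone on that side: C7-C4 breaks and C5-O6 breaks. No pair of atoms that stood apart on the left is bonded on the right, and what is new there lies in bond order. C7-C1 rises to a double bond, and C2-C5 rises to a double bond. O6-C4 rises to a double bond, and C1-C2 drops to a single bond. The two ring double bonds meet C1-C2 at its two ends, and the ester group stands on its C2 end.

Both levels are run on one set of geometries, from B3LYP-D3(BJ)/def2-SVP; the comparison is of electronic energies in the gas phase; a reaction energy is the difference between the separate, relaxed molecules of the two sides. This step's reaction energy is -6.0 kcal/mol at M06-2X/def2-TZVP and -3.8 kcal/mol at ωB97M-V/def2-TZVP: the reaction energy shifts by +2.2 kcal/mol. Within the class, over 384 counted steps, the median shift is +1.8 kcal/mol and eight of ten fall between +1.4 kcal/mol and +2.4 kcal/mol; this step, one of those counted, lies inside that span. On a further step of the class, add 1.8 kcal/mol to the value at M06-2X/def2-TZVP, and the result estimates its reaction energy at ωB97M-V/def2-TZVP, allowing 0.6 kcal/mol (how far the span above reaches from its median); such a margin covers the move from one level to the other and says nothing of the error left at the second. For this step the rule yields -6.0 kcal/mol plus 1.8 kcal/mol, that is -4.2 kcal/mol, where ωB97M-V/def2-TZVP gives -3.8 kcal/mol, 0.4 kcal/mol away, inside the margin.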